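What does this step do to the fluorinated ring system, and how far does its figure depend on the calculation?

Look at the groups around the reacting atoms in `F[C:9]1=[CH:5][C@@H:4]2[CH:10]=[CH:2][C@H:11]1[CH2:6][CH2:1]2>>F[c:9]1[cH:5][cH:4][cH:10][cH:2][cH:11]1.[CH2:6]=[CH2:1]`: fluorine stands on C9, the ring neighbour of C11, and C4 and C11 each carry one hydrogen.

The step drawn here, read from left to right, is a retro-Diels-Alder loss of an alkene from a bicyclooctadiene to an arene.

The reactant is a bicyclic diene whose bridgeheads, C4 and C11, are linked by three bridges: C5 and C9 joined by a double bond, C10 and C2 joined by a second double bond, and the two methylene carbons C1 and C6. Two bonds break, C4-C1 and C11-C6, and no new connection between atoms forms. C4-C5, C4-C10, C9-C11 and C11-C2 gain double-bond character, while C5-C9 and C2-C10, double as drawn, become bonds of the benzene ring. One product is fluorobenzene, `Fc1ccccc1`, whose ring is built from the two bridgeheads and both unsaturated bridges. The other is ethene, `[CH2:6]=[CH2:1]`, and in it C6-C1 rises to a double bond.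

The comparison is of electronic energies in the gas phase; by reaction energy is meant the difference between the separate, relaxed molecules of the two sides; one set of geometries, optimised at B3LYP-D3(BJ)/def2-SVP, serves both levels. The reaction energy of this step is -4.4 kcal/mol at B3LYP-D3(BJ)/def2-SVP, -0.8 kcal/mol at ωB97M-V/def2-TZVP: the reaction energy shifts by +3.6 kcal/mol. Over 149 counted steps of this class, the shift has its median at +3.6 kcal/mol; +2.4 kcal/mol to +5.3 kcal/mol holds eight of ten; this step is among those counted and lies inside that span. As to a further step of the class, the class's rule gives that step's reaction energy at ωB97M-V/def2-TZVP as the one at B3LYP-D3(BJ)/def2-SVP plus 3.6 kcal/mol, give or take 1.7 kcal/mol, that span's farthest reach from its median; such a margin covers the move from one level to the other and says nothing of the error left at the second. Worked on this step, -4.4 kcal/mol plus 3.6 kcal/mol makes -0.8 kcal/mol: the value at ωB97M-V/def2-TZVP, to the tenth.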